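How high is the barrier in `[CH:8]#[N+:9][S-:2].C[CH:4]=[CH2:3]>>C[C@@H:4]1[S:2][N:9]=[CH:8][CH2:3]1`, and what happens to the atoms on the way across?

Two bonds have to be made, C8-C3 and S2-C4, and none has to be broken outright: C8-N9 drops to a double bond and C3-C4 drops to a single bond. Take the partners one at a time. The molecule `[CH:8]#[N+:9][S-:2]` is a chain of three heavy atoms, with a hydrogen on C8, a triple bond from C8 to N9, and a single bond from N9 to S2. As drawn, N9 bears a positive formal charge and S2 a negative one, so the molecule is neutral overall. The other partner, `[CH2:3]=[CH:4]C`, is propene: C4 bears the methyl group and C3 is the methylene end of the double bond.

Now read across the arrow to `C[C@H:4]1[CH2:3][CH:8]=[N:9][S:2]1`. As drawn, S2 ends up on the carbon that bears the methyl group, and C8 ends up on the methylene end. The chain and the two alkene carbons thus close a ring of five atoms: S2, N9, C8, C3 and C4. In that ring C8 carries its hydrogen, the double bond to N9 and the new bond to C3. C3 keeps its two hydrogens, and C4 keeps its hydrogen and its methyl group and becomes a stereocentre. Neither N9 nor S2 bears a formal charge in the ring as drawn. All of these changes belong to one step, so there is one saddle point to ask about. How high does it stand?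

No structure was relaxed in a solvent: each number there rests on single points at the gas-phase geometries and is set against the gas phase; energies are electronic, at B3LYP-D3(BJ)/def2-SVP, the barrier counted from the complex of the two partners; 0.5 kcal/mol or less counts as about the same. The calculation finds a barrier of 8.8 kcal/mol in the gas phase for this step. With the conductor-like model, acetonitrile raises the barrier by 1.2 kcal/mol; toluene raises it by 0.6 kcal/mol. With SMD, acetonitrile raises the barrier by 1.1 kcal/mol; toluene raises it by 0.6 kcal/mol. For each solvent the two continuum models, the conductor-like one and SMD, give barriers within 0.5 kcal/mol of each other. By charge is meant the IAO charge. The labelled atoms are C8, N9 and S2 of the three-atom chain and C3 and C4 of propene as drawn; at them C8-C3 and S2-C4 form, C8-N9 drops to a double bond and C3-C4 drops to a single bond. Signs aside, the labelled atoms bear about as much charge at the transition state as at the reactant end of the path. Take 100 steps computed alike whose labelled atoms bear about as much charge, signs aside, at the transition state: acetonitrile in the conductor-like model lowers the barrier in 51 of them, leaves it about the same in 33 and raises it in 16; this step is among the 16 with the higher barrier; in SMD acetonitrile raises this step's barrier.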